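Look at the drawing first: `N#C[C:10]1=[C:5](F)[O:1][C:3](=[O:6])[C:9]1=[O:2]>>N#C[C:10]([C:5](F)=[O:1])=[C:9]=[O:2].[C-:3]#[O+:6]`. The reactant is a five-membered ring. C3 carries O6 and sits between O1 and C9. C9 carries O2, C10 next to it carries the cyano group, and C5 carries the fluorine and is bonded to O1. Two bonds break, O1-C3 and C3-C9, and both belong to C3, which leaves with O6 as carbon monoxide. In the open chain, C9-C10 rises to a double bond, O1-C5 rises to a double bond and C10-C5 drops to a single bond. The step drawn here, read from left to right, is a loss of carbon monoxide from a furan-2,3-dione to an alpha-oxoketene.

The forecaster reasoned that the departing carbon would leave as a very stable triple-bonded molecule. It reasoned that a good part of that stability should already be available at the transition state. The forecaster thought the cyano group and the fluorine would help the developing ketene and the new carbonyl at C5. It expected a barrier beneath that of a simple single-bond homolysis, and it expected enough of one to keep the ring isolable at room temperature. The forecaster reasoned that two strong single bonds would be lost in the balance of the step. It expected a new pi bond to oxygen, a new carbon-carbon pi bond and the third bond of carbon monoxide to be the repayment. Ketenes should be high-energy species, so the forecaster expected an uphill balance in electronic energy.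

Before any figure, a word on how the count runs: unless something else is named, an energy here is an electronic energy at ωB97M-V/def2-TZVP on geometries from B3LYP-D3(BJ)/def2-SVP in the gas phase and a barrier is counted from the reactant at its lowest located minimum. The calculation gives a 13.4 kcal/mol barrier above the reactant at its lowest located minimum, in electronic energy at ωB97M-V/def2-TZVP//B3LYP-D3(BJ)/def2-SVP in the gas phase. The blind forecast of 31.0 kcal/mol for the barrier in electronic energy above the reactant at its lowest located minimum at ωB97M-V/def2-TZVP//B3LYP-D3(BJ)/def2-SVP in the gas phase turned out 17.6 kcal/mol too high. A second starting point gives a 13.4 kcal/mol barrier above the minimum at the reactant end of the path, in electronic energy at ωB97M-V/def2-TZVP//B3LYP-D3(BJ)/def2-SVP in the gas phase.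

Now the same structures at other levels: on the geometries optimised at B3LYP-D3(BJ)/def2-SVP, the saddle point's and those of the minima on both sides, the barrier in electronic energy above the reactant at its lowest located minimum in the gas phase comes to 14.8 kcal/mol at B3LYP-D3(BJ)/def2-SVP, 20.7 kcal/mol at PBE0-D3(BJ)/def2-SVP, 14.3 kcal/mol at ωB97X-D/6-311+G(d,p), 15.5 kcal/mol at ωB97X-D/def2-TZVP and 13.4 kcal/mol at ωB97M-V/def2-TZVP. Each change of level can also be read against the level of the geometries. In electronic energy in the gas phase, the change from B3LYP-D3(BJ)/def2-SVP to PBE0-D3(BJ)/def2-SVP//B3LYP-D3(BJ)/def2-SVP raises the barrier, counted from the reactant at its lowest located minimum, by 5.9 kcal/mol. Next, in electronic energy in the gas phase, the change from B3LYP-D3(BJ)/def2-SVP to ωB97X-D/6-311+G(d,p)//B3LYP-D3(BJ)/def2-SVP moves the barrier, counted from the reactant at its lowest located minimum, by 0.5 kcal/mol: the two values count as about the same. Then, in electronic energy in the gas phase, the change from B3LYP-D3(BJ)/def2-SVP to ωB97X-D/def2-TZVP//B3LYP-D3(BJ)/def2-SVP moves the barrier, counted from the reactant at its lowest located minimum, by 0.7 kcal/mol: the two values count as about the same.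

A solvent around the molecule is the last thing to vary. Going from the gas phase to a conductor-like polarizable continuum model of toluene at B3LYP-D3(BJ)/def2-SVP, in electronic energy, moves the barrier, counted from the reactant at its lowest located minimum, by 0.6 kcal/mol: the two values count as about the same. Next, going from the gas phase to the SMD (solvation model based on density) continuum model of toluene at B3LYP-D3(BJ)/def2-SVP, in electronic energy, raises the barrier, counted from the reactant at its lowest located minimum, by 1.4 kcal/mol. Finally, going from the gas phase to the SMD (solvation model based on density) continuum model of acetonitrile at B3LYP-D3(BJ)/def2-SVP, in electronic energy, raises the barrier, counted from the reactant at its lowest located minimum, by 2.1 kcal/mol.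

That leaves where the step ends. The step has a reaction energy that comes to -1.4 kcal/mol between the minima at the two ends of the path, in electronic energy at ωB97M-V/def2-TZVP//B3LYP-D3(BJ)/def2-SVP in the gas phase. It also has a reaction energy that comes to 0.7 kcal/mol between the separate, relaxed molecules of the two sides, in electronic energy at ωB97M-V/def2-TZVP//B3LYP-D3(BJ)/def2-SVP in the gas phase. The blind forecast of 6.0 kcal/mol for the reaction energy in electronic energy between the separate, relaxed molecules of the two sides at ωB97M-V/def2-TZVP//B3LYP-D3(BJ)/def2-SVP in the gas phase turned out 5.3 kcal/mol too high.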